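In `CC[C:4](C)=[N+:3]=[N-:1].C[C:9]#[C:6]Br>>CC[C@@:4]1(C)[N:3]=[N:1][C:6](Br)=[C:9]1C` the bonds to make are C4-C9 and N1-C6, and the list of bonds to break outright is empty. As drawn, from left to right, this step is a 1,3-dipolar cycloaddition of a diazo compound to an alkyne.

Note to self, start with the two molecules. The diazo compound `CC[C:4](C)=[N+:3]=[N-:1]` is built around the chain C4, N3, N1. C4 is the diazo carbon: it carries a methyl group and an ethyl group and is double-bonded to N3. N3 bears the formal positive charge, and N1, the terminal nitrogen, bears the formal negative charge. The alkyne `C[C:9]#[C:6]Br` has its triple bond between C9 and C6: C9 carries a methyl group, C6 a bromine atom.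

Now the pairing. C4-C9 joins the diazo carbon to the methyl-bearing alkyne carbon. N1-C6 joins the terminal nitrogen to the bromine-bearing alkyne carbon. At the saddle point the reacting atoms form a ring of five atoms: C4, N3, N1, C6 and C9. C4-N3 drops to a single bond. C9-C6 goes from the triple bond of the alkyne to a double bond. N3-N1 is drawn as a double bond on both sides of the arrow.

What is new in the product `CC[C@@:4]1(C)[N:3]=[N:1][C:6](Br)=[C:9]1C` is a five-membered ring of two nitrogens and three carbons, drawn with both formal charges gone. C4 now bears four different substituents, namely methyl, ethyl, N3 and C9, and is drawn as a stereocentre of one configuration. C6 carries its bromine and C9 its methyl group on the ring double bond.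

Counted from the separated molecules: electronic energies, gas phase, geometries from B3LYP-D3(BJ)/def2-SVP throughout. This step's barrier is 15.0 kcal/mol at M06-2X/def2-TZVP and 13.0 kcal/mol at ωB97M-V/def2-TZVP: it moves by -2.0 kcal/mol. The class's own record, 226 steps computed alike: a median move of -1.9 kcal/mol, eight of ten from -2.4 kcal/mol to -1.4 kcal/mol: this step lies inside that span. A next step of this class computed alike: its barrier at M06-2X/def2-TZVP plus the class's median, give or take 0.5 kcal/mol, is what to expect at ωB97M-V/def2-TZVP: it held in eight of ten or more of these steps. On this step itself 15.0 kcal/mol with the median added gives 13.1 kcal/mol, 0.1 kcal/mol from the 13.0 kcal/mol at ωB97M-V/def2-TZVP: within that allowance.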